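How high is the barrier for this step, and how far have the new bonds come at the top of it?

Start with what the forecaster could see: the two structures, the bonds that change, the level, the medium and the question asked. The numbers of the calculation stayed hidden from it. So let us look at the same drawing. The step as drawn is `[CH2:7]=[NH+:4][CH2-:9].C1CC1[C:6]#[CH:5]>>C1CC1[C:6]1=[CH:5][CH2:7][NH:4][CH2:9]1`. As drawn, from left to right, this step is a 1,3-dipolar cycloaddition of an azomethine ylide to an alkyne. Partner A is `[CH2:7]=[NH+:4][CH2-:9]`, which bears N4, C7 and C9, and partner B is `[CH:5]#[C:6]C1CC1`, which bears C5 and C6. Two bonds form, C7-C5 and C9-C6, and they close a five-membered ring through N4. The cyclopropyl group sits on C6, and C5 carries a hydrogen.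

From there the reasoning went like this. The forecaster reasoned that partner A should be extremely reactive because its frontier orbitals would lie high. It reasoned that the gap to the orbitals of partner B would be small and that the barrier should be low. A low barrier and a strongly exothermic ring closure should place the transition state early, with both forming bonds still long. The forecaster reasoned that any asymmetry would have to come from the alkyne end because partner A would be symmetric. It judged that the bond to the exposed terminal carbon C5 should form ahead of the bond to the substituted carbon C6. At the transition state C7-C5 should therefore be the shorter forming bond and C9-C6 the longer one. It guessed a value for the barrier and a value for each of these two distances.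

Now for the calculation, taking the frontier orbitals to begin with. Partner A has the HOMO of partner A at -4.3 eV at B3LYP-D3(BJ)/def2-SVP and the LUMO of partner A at 0.1 eV at B3LYP-D3(BJ)/def2-SVP. Partner B has the HOMO of partner B at -6.8 eV at B3LYP-D3(BJ)/def2-SVP and the LUMO of partner B at 0.9 eV at B3LYP-D3(BJ)/def2-SVP. Between the two partners, the gap from the HOMO of partner A to the LUMO of partner B at B3LYP-D3(BJ)/def2-SVP, 5.2 eV, is smaller than the gap from the HOMO of partner B to the LUMO of partner A at B3LYP-D3(BJ)/def2-SVP, 6.9 eV.

Energies come next, and they need one convention: unless the sentence names something else, read every energy as electronic energy at ωB97M-V/def2-TZVP on geometries from B3LYP-D3(BJ)/def2-SVP in the gas phase and every barrier as measured from the separated molecules. Over the whole step the calculation gives a reaction energy that comes to -86.5 kcal/mol in electronic energy between the separate, relaxed molecules of the two sides at ωB97M-V/def2-TZVP//B3LYP-D3(BJ)/def2-SVP in the gas phase. The climb to the saddle point is a barrier that comes to 2.4 kcal/mol in electronic energy above the separated molecules at ωB97M-V/def2-TZVP//B3LYP-D3(BJ)/def2-SVP in the gas phase. The blind forecast of 7.0 kcal/mol for the barrier in electronic energy above the separated molecules at ωB97M-V/def2-TZVP//B3LYP-D3(BJ)/def2-SVP in the gas phase came out 4.6 kcal/mol too high.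

What does the structure at the top look like? The optimised saddle point has C7-C5 measuring 2.50 Å at the transition state. The forecast of 2.25 Å for C7-C5 came out 0.25 Å too short. At the other end of partner B stands C9-C6 measuring 2.51 Å, and the forecast of 2.40 Å for C9-C6 came out 0.11 Å too short, which counts as a hit. For comparison, the product has C7-C5 measuring 1.50 Å at the product end of the path and C9-C6 measuring 1.51 Å.

How far have the bonds come at that point? Here charges are IAO charges and bond orders are Wiberg bond orders in the IAO basis, at B3LYP-D3(BJ)/def2-SVP. The new bonds show a bond order of 0.21 for C7-C5 at the transition state and a bond order of 0.20 for C9-C6. On partner A, the two bonds to N4 show a bond order of 1.36 for C7-N4 and a bond order of 1.36 for N4-C9. On partner B, the alkyne bond shows a bond order of 2.63 for C5-C6. Along the path the bonds change in one stage, and along the path C7-C5 and C9-C6 change together. C7-C5 has made 19% of its change in bond order at the transition state, and C9-C6 has made 18% of its change in bond order. The two forming bonds share a synchronicity of 0.97 at the transition state. At the transition state, C7-C5 and C9-C6 are about equally far along. As for the charge passing between the partners, partner A has given up 0.12 e of charge at the transition state, and partner B has taken up 0.12 e of charge at the transition state. On average the two forming bonds stand at 19% of their change in bond order at the transition state. The blind forecast that the transition state would be early holds: the saddle point is early.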